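On seeing `COC(=O)[C:3]1=[CH:2][CH:9]=[CH:7]C1.CCC[CH:6]=[O:8]>>CCC[C@@H:6]1[C@:3]2(C(=O)OC)C[C@@H:7]([CH:9]=[CH:2]2)[O:8]1`, the forecaster thought the electronics would be unfavourable. As drawn, from left to right, this step is a hetero-Diels-Alder reaction of a diene with a heterodienophile. Partner A is `COC(=O)[C:3]1=[CH:2][CH:9]=[CH:7]C1`, which bears C2, C3, C7 and C9, and partner B is `CCC[CH:6]=[O:8]`, which bears C6 and O8.

Reading the drawing: C3 carries the ester group, and C3, C2, C9 and C7 make up the diene, with C3 and C7 at its ends. C3-C6 forms and C7-O8 forms, so C6 and O8 bridge the two ends of the diene. C3-C2 drops to a single bond, C9-C7 drops to a single bond, C2-C9 rises to a double bond, and C6-O8 drops to a single bond. The propyl chain stays on C6. The path taken here is the exo one, s-trans at the carbonyl on C3.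

The forecaster reasoned that a carbonyl would be a poor dienophile toward a plain diene. It reasoned that the ester would pull electron density from the very terminus that has to feed the carbonyl carbon. The forecaster judged the unactivated, uncatalysed aldehyde a weak electrophile. It expected the new quaternary centre at C3 to add to the cost. The forecaster inferred its barrier from these penalties.

For the geometry, the forecaster assumed that the quaternary centre would stretch C3-C6. It assumed that C7-O8 would sit at a comparable forming distance. The forecaster pictured both bonds partly made at the saddle point, and it placed that point in the middle of the path by that reasoning, the forecaster thought.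

Time for the calculation: unless something else is named, barriers are counted from the separated molecules and given in electronic energy, in the gas phase, at ωB97M-V/def2-TZVP//B3LYP-D3(BJ)/def2-SVP. How high is the climb? One set of structures, the saddle point and the minima on both sides as optimised at B3LYP-D3(BJ)/def2-SVP, gives a barrier in electronic energy above the separated molecules in the gas phase of 19.5 kcal/mol at B3LYP-D3(BJ)/def2-SVP, 18.7 kcal/mol at B3LYP-D3(BJ)/6-31G(d), 24.0 kcal/mol at B3LYP-D3(BJ)/def2-TZVP, 23.3 kcal/mol at M06-2X/def2-TZVP and 22.3 kcal/mol at ωB97M-V/def2-TZVP. The blind forecast of 27.0 kcal/mol for the barrier in electronic energy above the separated molecules at ωB97M-V/def2-TZVP//B3LYP-D3(BJ)/def2-SVP in the gas phase turned out 4.7 kcal/mol too high.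

What is the climb made of? Getting both partners ready costs energy: the electronic distortion energy of partner B at B3LYP-D3(BJ)/def2-SVP in the gas phase, 16.5 kcal/mol, is smaller than that of partner A, 25.4 kcal/mol. Against that stands an electronic interaction energy of -22.5 kcal/mol between the two distorted partners at the transition state at B3LYP-D3(BJ)/def2-SVP in the gas phase. Over the whole step, the calculation has a -8.0 kcal/mol reaction energy at ωB97M-V/def2-TZVP//B3LYP-D3(BJ)/def2-SVP in the gas phase, in electronic energy, between the separate, relaxed molecules of the two sides. With a continuum switched on, the barrier, counted from the separated molecules, rises by 1.1 kcal/mol on the way from the gas phase into a conductor-like polarizable continuum model of toluene, at B3LYP-D3(BJ)/def2-SVP, in electronic energy, and the barrier, counted from the separated molecules, rises by 2.1 kcal/mol on the way from the gas phase into a conductor-like polarizable continuum model of acetonitrile, at B3LYP-D3(BJ)/def2-SVP, in electronic energy.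

Now the saddle point itself, carbon side of the new ring to begin with. The path closes on C3-C6 at 1.59 Å at the product end of the path, and the optimised saddle point has C3-C6 at 2.04 Å at the transition state. The forecast of 2.18 Å for C3-C6 turned out 0.14 Å too long, which counts as a hit. On the oxygen side, the path closes on C7-O8 at 1.46 Å at the product end of the path, and the saddle point has C7-O8 at 1.93 Å at the transition state. The forecast of 2.08 Å for C7-O8 turned out 0.15 Å too long, which counts as a hit.

How far have the bonds come? For the bookkeeping, the charges are IAO charges and the bond orders are of Wiberg's kind, in the IAO basis, at B3LYP-D3(BJ)/def2-SVP. The two new bonds show a bond order of 0.47 for C3-C6 at the transition state and a bond order of 0.42 for C7-O8. The old framework carries a bond order of 1.54 for C2-C9, a bond order of 1.25 for C3-C2 and a bond order of 1.32 for C9-C7. The aldehyde's own bond stands at a bond order of 1.36 for C6-O8. Charge moves between the partners as well: partner A has given up 0.18 e of charge at the transition state, and partner B has taken up 0.18 e of charge at the transition state. Along the path C3-C6 and C7-O8 change together. C3-C6 has covered 51% of the way to its product bond order at the transition state, and C7-O8 has covered 46% of the way to its product bond order. On average the two forming bonds stand at 49% of their change in bond order. The blind forecast that the transition state would be central holds: the transition state is central.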